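In `COC(=O)c1ccc(/[CH:9]=[CH:6]/[CH2:8][S@:5](C)=[O:4])cc1>>COC(=O)c1ccc([C@H:9]([CH:6]=[CH2:8])[O:4][S:5]C)cc1`, C9-O4 forms and C8-S5 breaks. As drawn, from left to right, this step is a [2,3]-sigmatropic rearrangement of an allylic sulfoxide or selenoxide (the Mislow-Evans type). The drawn structures supply the remaining changes. On the left, a benzene ring carries the ester group at one position and, opposite it, C9. That carbon is joined by a double bond to C6, C6 is bonded to the methylene carbon C8, and C8 is attached to S5, which also holds a methyl group and O4. On the right, C9 bears the ring, one hydrogen, C6 and O4, while S5 is bound to O4 and its methyl group. C9-C6 drops to a single bond, C6-C8 rises to a double bond, and S5-O4 drops to a single bond. The stereocentre drawn at S5 on the left gives way to one drawn at C9 on the right.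

At the saddle point, the reacting atoms form a ring of five atoms. That saddle point and the minima on both sides were optimised at B3LYP-D3(BJ)/def2-SVP in gas phase, and every other level named here is a single point on those structures. How high is the barrier at the level of the geometry? What do the other levels give for the same saddle point? What sign does the reaction energy take at each level? Unless something else is named, barriers are counted from the reactant at its lowest located minimum and given in electronic energy, in the gas phase, at B3LYP-D3(BJ)/def2-SVP.

For this rearrangement, the calculation gives a barrier that comes to 12.4 kcal/mol above the reactant at its lowest located minimum, in electronic energy at B3LYP-D3(BJ)/def2-SVP in the gas phase. The first single point on those structures returns a barrier that comes to 15.4 kcal/mol above the reactant at its lowest located minimum, in electronic energy at B3LYP/6-31G(d)//B3LYP-D3(BJ)/def2-SVP in the gas phase. The second yields a barrier that comes to 14.2 kcal/mol above the reactant at its lowest located minimum, in electronic energy at B3LYP-D3(BJ)/6-31G(d)//B3LYP-D3(BJ)/def2-SVP in the gas phase. The third, with another functional and another basis set, arrives at a barrier that comes to 25.4 kcal/mol above the reactant at its lowest located minimum, in electronic energy at ωB97M-V/def2-TZVP//B3LYP-D3(BJ)/def2-SVP in the gas phase.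

Now the two ends of the path. The optimised minima carry a -4.9 kcal/mol reaction energy between the reactant and the product, each at its lowest located minimum, in electronic energy at B3LYP-D3(BJ)/def2-SVP in the gas phase. The first single point returns a -2.9 kcal/mol reaction energy between the reactant and the product, each at its lowest located minimum, in electronic energy at B3LYP/6-31G(d)//B3LYP-D3(BJ)/def2-SVP in the gas phase. Next stands a -2.4 kcal/mol reaction energy between the reactant and the product, each at its lowest located minimum, in electronic energy at B3LYP-D3(BJ)/6-31G(d)//B3LYP-D3(BJ)/def2-SVP in the gas phase. The third single point yields a 3.3 kcal/mol reaction energy between the reactant and the product, each at its lowest located minimum, in electronic energy at ωB97M-V/def2-TZVP//B3LYP-D3(BJ)/def2-SVP in the gas phase.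

How far does each barrier lie from the one at the level of the geometry? Taking the levels in the same order, set against B3LYP-D3(BJ)/def2-SVP, B3LYP/6-31G(d)//B3LYP-D3(BJ)/def2-SVP raises the barrier, counted from the reactant at its lowest located minimum, by 3.0 kcal/mol; both barriers are in electronic energy in the gas phase. For the second single point, set against B3LYP-D3(BJ)/def2-SVP, B3LYP-D3(BJ)/6-31G(d)//B3LYP-D3(BJ)/def2-SVP raises the barrier, counted from the reactant at its lowest located minimum, by 1.8 kcal/mol; both barriers are in electronic energy in the gas phase. For the third, set against B3LYP-D3(BJ)/def2-SVP, ωB97M-V/def2-TZVP//B3LYP-D3(BJ)/def2-SVP raises the barrier, counted from the reactant at its lowest located minimum, by 13.0 kcal/mol; both barriers are in electronic energy in the gas phase.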